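Look at the drawings with me and find the bonds that change. The two reactants are `C[N:3]=[C:8]=N` and `C[CH:5]=[O:9]`, and the product is `[H]/N=[C:8]1\[O:9][CH:5](C)[N:3]1C`. N3-C5 forms. C8-O9 forms. C5-O9 drops to a single bond, and N3-C8 drops to a single bond as well. Which other reactions change the same bonds? Keep that question in mind; we come back to it once this reaction has been looked at by itself.

What does the product look like? Follow the labels round: N3 is joined to C5, C5 to O9, O9 to C8, and C8 back to N3. The product therefore holds a ring of four atoms. C5 carries a methyl group, N3 carries a methyl group, and C8 keeps a double bond to the outer nitrogen, which lies outside the ring. At the transition state the reacting atoms likewise form a ring of four atoms.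

How high is the climb to that saddle point? A convention comes before the number: barriers are counted from the complex of the two partners; unless something else is named they are given in electronic energy, in the gas phase, at ωB97M-V/def2-TZVP//B3LYP-D3(BJ)/def2-SVP. For this pair of partners the calculation finds a 35.1 kcal/mol barrier in electronic energy above the complex of the two partners at ωB97M-V/def2-TZVP//B3LYP-D3(BJ)/def2-SVP in the gas phase. And what lies at the other end of the path? There you meet a reaction energy of -11.3 kcal/mol in electronic energy between the minima at the two ends of the path at ωB97M-V/def2-TZVP//B3LYP-D3(BJ)/def2-SVP in the gas phase.

Now back to the opening question. What makes a set of reactions one class here, and how many of them have been counted?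

The class is defined by the bonds that form and change their bond order (N3-C5 and C8-O9 form, and C5-O9 and N3-C8 change their bond order), by two reactant molecules and by the RGD1 data set, computed anew at B3LYP-D3(BJ)/def2-SVP; nothing else is shared by rule. The numbers of the class are counted over the 34 reactions of this class from the RGD1 data set that we have computed anew, each with a path of our own that joins its two ends.

Where does the middle of that set lie? The anchor is a median barrier of the class of 41.6 kcal/mol in electronic energy above the complex of the two partners. Beside it stands a median reaction energy of the class of 15.1 kcal/mol in electronic energy. Remember that a median is a median and is not this reaction's barrier. What does the card say for our case when our case is taken out of the count? Here the class card's estimate of 42.1 kcal/mol for the barrier in electronic energy above the complex of the two partners at ωB97M-V/def2-TZVP//B3LYP-D3(BJ)/def2-SVP in the gas phase, made without this reaction, came out 7.0 kcal/mol too high. How good is such a figure over the counted reactions? The count returns a mean absolute error of 10.0 kcal/mol for the card's own estimate of the barrier in electronic energy (the median of the other members), each member left out in turn.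

The lengths come at the end. What do the saddle points of the class show for the two forming bonds? You find a median N3-C5 length of 1.96 Å at the transition states of the class and a median C8-O9 length of 1.83 Å. The spread is marked by a 10th-percentile N3-C5 length of 1.54 Å and a 90th-percentile C8-O9 length of 2.16 Å. This reaction's own optimised saddle point has 1.73 Å for N3-C5 and 2.10 Å for C8-O9 at the transition state. Against these, the class card's estimate of 1.98 Å for N3-C5 at the transition state, made without this reaction, came out 0.25 Å too long. For the other bond, the class card's estimate of 1.82 Å for C8-O9 at the transition state, made without this reaction, came out 0.28 Å too short. Which of the two new bonds has come further, and where on the path does the saddle point sit? A word on the yardstick: bond orders are Wiberg bond orders in the IAO basis, at B3LYP-D3(BJ)/def2-SVP. By that yardstick, at the transition state, N3-C5 is further along than C8-O9, and this is an early transition state.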